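How high a barrier stands in front of this radical? I write the step down: `N(C(c1cnc(N2Cc3c(cccc3)CC2)cc1)=O)(c1nccc(C)[c:4]1)C[CH:6]=[CH2:2]>>c1(N2Cc3c(cccc3)CC2)ncc(C(=O)N2c3[c:4](c(C)ccn3)[CH2:2][CH:6]C2)cc1`.

Read left to right, the step is a six-membered ring closure by an aryl radical on an allyl group.

I read the left side. C4 is the radical centre, a carbon of the pyridine ring. One neighbour of C4 carries the methyl group. The other neighbour carries the amide nitrogen. That nitrogen also holds the allyl group, and C2 is the terminal methylene end of that group. C6 is the inner alkene carbon.

Now the right side. C2-C4 forms. C2-C6 becomes a single bond. The radical centre now sits on C6. No bond breaks as drawn.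

So I have two questions. How close are C2 and C4 at the transition state? How much has the alkene bond stretched there?

I take the alkene bond in the reactant and note C2-C6 measuring 1.32 Å at the start of the path. The saddle point answers both questions: it shows a C2-C4 length of 2.33 Å at the saddle point and a C2-C6 distance of 1.34 Å at the transition state. The product shows C2-C4 measuring 1.51 Å in the path's last minimum and a C2-C6 distance of 1.49 Å at the end of the path.

Geometry done. I move to the energy and fix its terms: gas-phase electronic energy is meant, measured from the starting minimum. OrbMol v2 (a neural network potential) produced both geometries and energies.

Back to my opening question. The radical faces a 4.8 kcal/mol barrier. One thing remains, the balance of the whole step. Here I find a reaction energy that comes to -39.9 kcal/mol from start to end of the path. One initial conformer stands behind the barrier. The potential approximates ωB97M-V/def2-TZVPD.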